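In `C[C@@:7]1(C2OCCO2)[CH2:1][O:6][C:2]1=O>>C[C:7](C1OCCO1)=[CH2:1].O=[C:2]=[O:6]` two bonds have to break, C7-C2 and C1-O6, and no new bond forms between atoms that were apart in the reactant. C7-C1 and O6-C2 are present as single bonds from the outset, and each rises to a double bond. The reactant `C[C@@:7]1(C2OCCO2)[CH2:1][O:6][C:2]1=O` is a lactone built on a four-membered ring. Round that ring, the quaternary carbon C7 is bonded to the methylene carbon C1, C1 to the ring oxygen O6, O6 to the carbonyl carbon C2, and C2 to C7 again. C2 also carries the carbonyl oxygen, which has no label, and that double bond stands on both sides of the arrow. C7 carries two substituents outside the ring: a methyl group and a five-membered ring with two oxygen atoms, joined to C7 through the carbon that lies between those oxygens. Both substituents reappear unchanged on C7 in the alkene `[CH2:1]=[C:7](C)C1OCCO1`. Breaking C7-C2 and C1-O6 divides the lactone ring into two fragments. One holds C2, O6 and the carbonyl oxygen; with O6-C2 a double bond, this is carbon dioxide, `O=[C:2]=[O:6]`. The other holds C7 and C1; with C7-C1 a double bond, C1 is a terminal methylene end and C7 bears the two substituents. C7 is a stereocentre in the reactant, with four different groups on it: C1, C2, the methyl group and the oxygen-bearing ring. In the alkene it bears three groups and the stereocentre is gone. Every atom of the reactant is found in one of the two products, with nothing added or taken away.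

Each number in a solvent rests on single points at the gas-phase geometries, in electronic energy at B3LYP-D3(BJ)/def2-SVP, and is set against the gas phase; the barrier is counted from the minimum at the reactant end of the path; up to 0.5 kcal/mol counts as about the same. The calculation gives a barrier of 40.5 kcal/mol in the gas phase. In the conductor-like model acetonitrile lowers the barrier by 1.1 kcal/mol and toluene lowers it by 0.6 kcal/mol. In SMD acetonitrile lowers the barrier by 0.8 kcal/mol and toluene lowers it by 0.2 kcal/mol: the second counts as about the same as in the gas phase. Which of the two continuum models is used, the conductor-like one or SMD, moves the barrier by no more than 0.5 kcal/mol for either solvent. By charge is meant the IAO charge. The labelled atoms are C7, C1, O6 and C2, which make up the lactone ring as drawn, and the bonds that change at them are C7-C2 and C1-O6, which break, and C7-C1 and O6-C2, each of which rises to a double bond. The labelled atoms bear 0.23 e more charge, whatever its sign, at the transition state than at the reactant end of the path. Take 100 steps computed alike whose labelled atoms bear over 0.10 e more charge, signs aside, at the transition state: acetonitrile in the conductor-like model lowers the barrier in 64 of them, leaves it about the same in 21 and raises it in 15; this step is among the 64 with the lower barrier; in SMD acetonitrile lowers this step's barrier.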